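`C[C@H:6]1[NH:4][C:2](=O)[CH2:8]1`

The bonds to be broken and made, C8-C2, C6-N4, C6-C8 and N4-C2, are those of the reaction `C[C@H:6]1[NH:4][C:2](=O)[CH2:8]1>>C[CH:6]=[CH2:8].O=[C:2]=[NH:4]`. What changes in this step is this: a carbon-carbon bond breaks, a carbon-nitrogen bond breaks, a carbon-carbon single bond becomes a double bond and a carbon-nitrogen single bond becomes a double bond; the class of this step holds steps that start from one molecule, taken from two public data sets and computed anew, that share one pattern of such changes with it. For the class it counts which bonds change and which of them share an atom, nothing else in the molecule; no member has more than 9 non-hydrogen atoms.

The reactant is a beta-lactam, a four-membered cyclic amide whose ring runs from C2 through N4, C6 and C8 back to C2. C2 is the carbonyl carbon: it carries a double bond to oxygen and single bonds to N4 and C8. N4 is the amide nitrogen and bears one hydrogen. C6 is a stereocentre with a methyl group and one hydrogen, and C8 is a methylene group between C6 and C2. C8-C2 breaks and C6-N4 breaks, and these two bonds lie on opposite edges of the ring. C6-C8 rises to a double bond, and N4-C2 rises to a double bond. At the saddle point the reacting atoms form a ring of four atoms. One molecule gives two: propene, `[CH2:8]=[CH:6]C`, with its new double bond between C6, which bears the methyl group and one hydrogen, and the terminal methylene C8; and isocyanic acid, `[NH:4]=[C:2]=O`, in which C2 carries two double bonds, one to N4 and one to oxygen.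

In this class one molecule passes through the saddle point; its barriers here are measured from the minimum at the reactant end of the path, at B3LYP-D3(BJ)/def2-SVP, on that level's own geometries and harmonic frequencies, the gas ideal at 1 atm, 298.15 K. From electronic to Gibbs free energy a barrier adds three changes: zero-point energy, thermal enthalpy, and entropy times minus the temperature. This step's barrier is 49.7 kcal/mol in electronic energy and 46.1 kcal/mol in free energy: a correction of -3.6 kcal/mol. One molecule keeps its translation and nearly all its rotation: the entropy term alone comes to -1.1 kcal/mol. Counted over 77 of the class's steps, the correction has a median of -3.5 kcal/mol; the middle four fifths reach from -4.7 kcal/mol to -2.2 kcal/mol; the step told here lies inside that range. A margin of 1.3 kcal/mol around the electronic barrier less 3.5 kcal/mol took in at least four in five of these steps: keep it for a further step. The rule's answer for this step is 46.2 kcal/mol, the calculated barrier 46.1 kcal/mol; they part by 0.1 kcal/mol: inside the margin.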